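Student: What goes on in this step, and what does a change of calculation do to its barrier?

Tutor: Start with the groups that sit on and next to the reacting atoms in the reaction as drawn, `COC(=O)C[C:7]#[N+:2][S-:4].O=C[CH:3]=[CH2:1]>>COC(=O)C[C:7]1=[N:2][S:4][CH2:1][C@@H:3]1C=O`. As drawn, from left to right, this step is a 1,3-dipolar cycloaddition of a nitrile sulfide to an alkene. Take the left-hand molecule, `COC(=O)C[C:7]#[N+:2][S-:4]`, from its reacting end. C7 is joined by a triple bond to N2, and N2 is joined to S4. N2 carries a formal positive charge and S4 a formal negative one. The three atoms C7, N2 and S4 form the reacting unit, with C7 and S4 as its two ends. On C7 sits a methylene group, and that methylene group carries the methyl ester, one carbon away from the reacting atom.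

The partner, `[CH2:1]=[CH:3]C=O`, has its double bond between C1 and C3. C1 is a methylene end with two hydrogens on it. C3 bears one hydrogen and the formyl group.

Now compare the two sides of the arrow. Two bonds form: C7-C3 and S4-C1. The carbon end of the reacting unit therefore joins the carbon that bears the formyl group, and the sulfur end joins the methylene end. C3-C1 drops to a single bond. C7-N2, drawn triple on the left, is drawn double on the right. Every atom of both molecules stays in the product, and the two formal charges are gone.

The product, `COC(=O)C[C:7]1=[N:2][S:4][CH2:1][C@@H:3]1C=O`, has a new five-membered ring made of C7, N2, S4, C1 and C3. C3 is now a stereocentre that bears the formyl group, and C7 keeps the side chain with the ester.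

Geometries from B3LYP-D3(BJ)/def2-SVP; on them electronic energies in the gas phase, barriers from the complex of the two partners. Counted from the separated molecules this step's barrier at B3LYP-D3(BJ)/def2-SVP is negative, -4.0 kcal/mol: the two first bind to a complex 11.9 kcal/mol below them, and the saddle point still lies below where they started; so the barriers here count from that complex. The depth of the complex is no sharp number here: in a double-zeta basis close partners borrow each other's basis functions, and that lowers both the complex and the transition state by a few kcal/mol against the separated molecules. +0.4 kcal/mol: by so much this step's barrier moves from B3LYP-D3(BJ)/def2-SVP, 7.9 kcal/mol, to B3LYP-D3(BJ)/def2-TZVP, 8.3 kcal/mol. Over 667 steps of the class, computed alike, that change has a median of +0.7 kcal/mol; its middle eight tenths run from +0.1 kcal/mol to +1.1 kcal/mol: this step lies inside that span. A next step of this class computed alike: its barrier at B3LYP-D3(BJ)/def2-SVP plus the class's median, give or take 0.6 kcal/mol, is what to expect at B3LYP-D3(BJ)/def2-TZVP: it held in eight of ten or more of these steps. For this step the sum is 8.6 kcal/mol and the barrier at B3LYP-D3(BJ)/def2-TZVP 8.3 kcal/mol: 0.3 kcal/mol apart, within the allowance; without the median added the miss is 0.4 kcal/mol; this step is itself among the 667 steps counted.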